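Which groups sit on the reacting atoms? In `c1csc(/[CH:1]=[CH:2]/[CH:5]=[CH2:6])c1.CCOC(=O)[C:7]#[CH:4]>>CCOC(=O)[C:7]1=[CH:4][C@H:1](c2cccs2)[CH:2]=[CH:5][CH2:6]1`, C1 carries one hydrogen and a thiophene ring, joined through the ring carbon next to sulfur. C6, at the other end of the chain, is a methylene end with two hydrogens. C7 carries the ethyl ester group, and C4 carries one hydrogen.

The step drawn here, read from left to right, is a Diels-Alder reaction with an alkyne as the dienophile.

Turning an acyl group about its bond to the alkyne carbon can give more than one saddle point, and only one of them is given here, so its barrier is not shown to be the lowest; in a check of twelve reactions of ester and ketone alkynes (b3lyp-d3bj with def2-svp, three starts each, one group turned) two or three were found, the next about as high as the lowest on ten.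

What are the two molecules on the left? One partner, `[CH2:6]=[CH:5]/[CH:2]=[CH:1]/c1cccs1`, is an open chain of four carbons running C1, C2, C5, C6, with double bonds at C1-C2 and C5-C6 and a single bond at C2-C5. The other partner, `[CH:4]#[C:7]C(=O)OCC`, is ethyl propiolate, whose triple bond C7-C4 ends in the hydrogen on C4.

What stands on the right? The one product, `CCOC(=O)[C:7]1=[CH:4][C@H:1](c2cccs2)[CH:2]=[CH:5][CH2:6]1`, is a six-membered carbocycle. C1 and C6 are its two saturated carbons, and C1 is drawn with one defined configuration.

Which bonds are new, and which are gone? Two bonds form: C6-C7 closes one side of the ring and C1-C4 closes the other. No pair of atoms bonded on the left stands unbonded on the right. Among the bonds present on both sides, C1-C2 drops to a single bond and C5-C6 drops to a single bond. C2-C5 rises to a double bond, and C7-C4 drops to a double bond.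

Reaction energies are differences between the separate, relaxed molecules of the two sides; the energies are electronic, in the gas phase; the two levels differ in how the energy is computed, not in the structures: the geometries are those of B3LYP-D3(BJ)/def2-SVP. This step's reaction energy reads -62.4 kcal/mol at M06-2X/def2-TZVP and -66.1 kcal/mol at ωB97M-V/def2-TZVP, a shift of -3.7 kcal/mol. In this class, with 393 steps counted, the median shift is -3.6 kcal/mol and eight of ten fall between -4.7 kcal/mol and -2.4 kcal/mol; among those counted, this step lies inside that span. With a further step of this class in hand, its reaction energy at M06-2X/def2-TZVP less 3.6 kcal/mol stands for the one at ωB97M-V/def2-TZVP, allowing 1.2 kcal/mol, as far as that span reaches from the median; the margin tells how well the one level can stand in for the other in this class, not how accurate either is. This step by the rule: -62.4 kcal/mol less 3.6 kcal/mol comes to -66.0 kcal/mol, where ωB97M-V/def2-TZVP gives -66.1 kcal/mol, a gap of 0.1 kcal/mol, inside the margin; the rule aside, 3.7 kcal/mol separates the value at M06-2X/def2-TZVP from the value at ωB97M-V/def2-TZVP.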